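How can this one ring fall apart in two different ways, and what separates the two ways once we follow them to their transition states?

Let us start from the one starting structure, `CC[C@@]1(c2ccccc2Cl)CC(=O)O1`. Its ring has four atoms: three carbons and one oxygen. In `CC[C@@:9]1(c2ccccc2Cl)[CH2:3][C:8](=O)[O:1]1`, C9 carries the ethyl group and a phenyl ring with a chlorine beside its point of attachment, C3 is the methylene carbon, C8 is the carbonyl carbon, and O1 is the ring oxygen joined to both C8 and C9. A ring of four atoms can be cut across in two ways, and each way breaks two opposite ring bonds.

In the loss of carbon dioxide, `CC[C@@:9]1(c2ccccc2Cl)[CH2:3][C:8](=O)[O:1]1>>CC[C:9](c1ccccc1Cl)=[CH2:3].O=[C:8]=[O:1]`, C3-C8 and C9-O1 break, while C3-C9 rises to a double bond and O1-C8 rises to a double bond. The products are `C=C(CC)c1ccccc1Cl` and `O=C=O`. In the loss of a ketene, `CC[C@@:9]1(c2ccccc2Cl)[CH2:3][C:8](=O)[O:1]1>>CC[C:9](c1ccccc1Cl)=[O:1].O=[C:8]=[CH2:3]`, C3-C9 and O1-C8 break, while C3-C8 rises to a double bond and C9-O1 rises to a double bond. The products here are `CCC(=O)c1ccccc1Cl` and `C=C=O`. Every ring bond takes part on both paths: a ring bond that breaks on one path rises to a double bond on the other.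

Three things are open. How far has each breaking bond come at the transition state? How high is each barrier? And how is charge spread over the four ring atoms at that point?

For the bonds and atoms we now follow, bond orders are Wiberg bond orders in the IAO basis and charges are IAO charges, at B3LYP-D3(BJ)/def2-SVP. Take the loss of carbon dioxide. Here C3-C8 has made 34% of its change in bond order at the transition state of the loss of carbon dioxide path, and C9-O1 has made 82% of its change in bond order. Set side by side, C9-O1 is further along than C3-C8 at the transition state of the loss of carbon dioxide path.

Now the loss of a ketene, where the other pair of ring bonds breaks. In the optimised structure, C3-C9 has made 70% of its change in bond order at the transition state of the loss of a ketene path, and O1-C8 has made 42% of its change in bond order. For this pair, at the transition state of the loss of a ketene path, O1-C8 is less advanced than C3-C9. As for the position on the path, the transition state is central in both paths.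

Next comes the second question, the barriers. Barriers are counted from the reactant at its lowest located minimum; unless something else is named they are given in electronic energy, in the gas phase, at ωB97M-V/def2-TZVP//B3LYP-D3(BJ)/def2-SVP. Setting the two paths against each other, going from the loss of a ketene path to the loss of carbon dioxide path lowers the barrier in electronic energy above the reactant at its lowest located minimum at ωB97M-V/def2-TZVP//B3LYP-D3(BJ)/def2-SVP in the gas phase by 16.0 kcal/mol, from 57.3 kcal/mol to 41.3 kcal/mol. On these barriers, the loss of carbon dioxide path is favoured over the loss of a ketene path, of the paths computed. A second pair of numbers stands beside these: the barrier in electronic energy above the reactant at its lowest located minimum at B3LYP-D3(BJ)/def2-SVP in the gas phase on the loss of carbon dioxide path, 35.8 kcal/mol, is lower than that on the loss of a ketene path, 51.0 kcal/mol.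

What about the products themselves? The reaction energy in electronic energy between the separate, relaxed molecules of the two sides at ωB97M-V/def2-TZVP//B3LYP-D3(BJ)/def2-SVP in the gas phase on the loss of carbon dioxide path, -4.7 kcal/mol, is lower than that on the loss of a ketene path, 32.6 kcal/mol.

That leaves the third question, the charges at the transition state, atom by atom around the ring. At the methylene carbon, the charge on C3 at the transition state of the loss of carbon dioxide path, -0.36 e, is more positive than that at the transition state of the loss of a ketene path, -0.45 e. At the carbon bearing the ethyl group, the charge on C9 at the transition state of the loss of a ketene path, 0.35 e, is more positive than that at the transition state of the loss of carbon dioxide path, 0.26 e. The ring oxygen comes next: the charge on O1 at the transition state of the loss of carbon dioxide path, -0.55 e, is more negative than that at the transition state of the loss of a ketene path, -0.37 e. The carbonyl carbon remains: the charge on C8 at the transition state of the loss of carbon dioxide path, 0.57 e, is more positive than that at the transition state of the loss of a ketene path, 0.45 e.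

Does the charge on C8 at the transition state go along with the barrier?

In this pair the lower barrier in electronic energy above the reactant at its lowest located minimum at ωB97M-V/def2-TZVP//B3LYP-D3(BJ)/def2-SVP in the gas phase goes with the more positive charge on C8 at the transition state.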